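`CC(C)c1ccc(/[N:3]=[CH:2]/[C:4](C)=[N+:5]=[N-:9])cc1`

A: Begin at N3, the imine nitrogen. It carries an aryl ring with an isopropyl group para to N3, and it is double-bonded to C2, which bears one hydrogen. Next to C2 stands C4, which holds a methyl group and N5. N9 sits on N5 at the end of the diazo unit, and as drawn N5 has a positive formal charge and N9 a negative one.

B: Draw the whole step, so we can see where those atoms go.

A: Here it is: `CC(C)c1ccc(/[N:3]=[CH:2]/[C:4](C)=[N+:5]=[N-:9])cc1>>CC(C)c1ccc(-[n:3]2[cH:2][c:4](C)[n:5][n:9]2)cc1`

A: The step drawn here, read from left to right, is a ring closure of an alpha-diazoimine to a 1,2,3-triazole.

B: Which bonds do you read from the two drawings?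

A: N3 and N9 stand at the two ends of the open chain N3, C2, C4, N5, N9, so a bond between them closes a ring. N3-N9 is the one bond that forms. The product as drawn has a five-membered ring and no formal charges. The aryl ring, the isopropyl group and the methyl group appear in both drawings.

B: And C2-C4, N3-C2 and N5-N9?

A: All three stand in both structures, and their orders change: C2-C4 gains double-bond character, and N3-C2 drops to a single bond, as does a further bond, C4-N5. N5-N9 goes by its computed order alone. By bond order is meant the Wiberg bond order in the IAO basis, by charge the IAO charge.

B: Then the open questions are these. How high is the barrier, and where along the path does the transition state lie?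

A: I propose we walk the path from the reactant end and settle the terms for that walk now. Unless something else is named, an energy here is an electronic energy at B3LYP-D3(BJ)/def2-SVP in the gas phase, and a barrier is counted from the minimum at the reactant end of the path.

B: What do we watch?

A: The new bond between the chain ends, and the energy beside it. 25% into the stretch of the path in which the bonds change, the electronic energy at B3LYP-D3(BJ)/def2-SVP in the gas phase stands at 6.5 kcal/mol above the minimum at the reactant end of the path; N3-N9 is 2.35 Å long (bond order 0.27).

B: Where does the transition state lie?

A: The transition state comes at 28% of the stretch of the path in which the bonds change. Judged by how far the bond changes have come, the transition state is early.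

B: How high is it?

A: The climb comes out as a 6.6 kcal/mol barrier in electronic energy above the minimum at the reactant end of the path at B3LYP-D3(BJ)/def2-SVP in the gas phase. Beside it stands an 8.9 kcal/mol barrier in electronic energy above the minimum at the reactant end of the path at ωB97M-V/def2-TZVP//B3LYP-D3(BJ)/def2-SVP in the gas phase.

B: Past the top, what is there to look at?

A: Stay with N3-N9, and with the energy, at a point in the closing stretch of the bond changes. 97% into the stretch of the path in which the bonds change, the electronic energy at B3LYP-D3(BJ)/def2-SVP in the gas phase stands at 12.9 kcal/mol below the minimum at the reactant end of the path; N3-N9 is 1.45 Å long (bond order 1.13). At 97% of that stretch the path is not yet at its end: the energy there lies 8.6 kcal/mol above the minimum at the product end of the path. The calculation gives a reaction energy of -21.5 kcal/mol in electronic energy between the minima at the two ends of the path at B3LYP-D3(BJ)/def2-SVP in the gas phase.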